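`C[C:4]1([OH:2])CO[CH2:1]1`

The ring in which the bonds of this step change has four atoms at the saddle point, C1, C4, O2 and H2, and the reaction as drawn is `C[C:4]1([OH:2])CO[CH2:1]1>>C[C:4](CO[CH3:1])=[O:2]`. The steps classed with this one are steps that start from one molecule, taken from two public data sets and computed anew; they share one pattern of bonds with it: a carbon-hydrogen bond forms, a carbon-carbon bond breaks, a hydrogen-oxygen bond breaks and a carbon-oxygen single bond becomes a double bond. Of a structure only the changing bonds, and which of them have an atom in common, decide on membership; 10 non-hydrogen atoms is the largest member's size.

The reactant `C[C:4]1([OH:2])CO[CH2:1]1` is an oxetane, a saturated four-membered ring of three carbons and one oxygen. C4 is the ring carbon that carries a methyl group and the hydroxyl oxygen O2; its two ring neighbours are C1 and an unlabelled methylene carbon. C1 is a methylene carbon, bonded to C4 and to the ring oxygen. O2 bears the hydroxyl hydrogen H2. H2, O2, C4 and C1 are joined in that sequence as an open chain in the reactant. In the step, the O2-H2 bond breaks and the new C1-H2 bond forms. The C4-C1 bond breaks as well, and this opens the ring of the reactant. C4-O2 rises to a double bond. The product `[CH3:1]OC[C:4](C)=[O:2]` is an open-chain ketone and a methyl ether: O2 is now the carbonyl oxygen on C4, and C1, bearing H2, is the methyl carbon on the ether oxygen. The two molecules are neutral isomers.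

In this class one molecule passes through the saddle point; its barriers here are measured from the minimum at the reactant end of the path, at B3LYP-D3(BJ)/def2-SVP, on that level's own geometries and harmonic frequencies, the gas ideal at 1 atm, 298.15 K. The Gibbs free energy of activation is the electronic barrier plus the changes in zero-point energy and thermal enthalpy, plus the entropy term, which is minus the temperature times the change in entropy. In free energy the barrier of this step reads 71.9 kcal/mol, in electronic energy 76.6 kcal/mol: they differ by the correction, -4.7 kcal/mol. -0.1 kcal/mol is the entropy term by itself: translation and nearly all rotation of the single molecule carry through to the saddle point unchanged. -5.2 kcal/mol is the median correction over 191 of the class's steps, and -6.4 kcal/mol to -3.9 kcal/mol holds four in five of them; the step told here lies inside that range. To estimate a further step of this class, take 5.2 kcal/mol off its electronic barrier and expect to be within 1.3 kcal/mol, as for at least four in five counted steps. What the median correction gives here, 71.4 kcal/mol, misses the computed 71.9 kcal/mol by 0.5 kcal/mol: inside the margin.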